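Two bonds are at stake in `c1(ccc2c(c(C)c(C)o2)c1)-n1c2[n:6]cccc2nn1.[CH3:5][Cl:8]>>c12ccc(cc2c(C)c(o1)C)-n1nnc2c1[n+:6]([CH3:5])ccc2.[Cl-:8]`: N6-C5 has to be made and C5-Cl8 has to be broken. As drawn, the step is a halide displacement at carbon by a pyridine-type ring nitrogen. What stands on and next to the reacting atoms? C5 is a methyl carbon, bearing three hydrogens and Cl8 in the reactant, and three hydrogens and N6 in the product. The substrate holds a six-membered ring fused to a five-membered ring of three nitrogens and two carbons. N6 stands in the ring with one nitrogen, between a ring carbon that bears hydrogen and a fusion carbon. That fusion carbon also carries the nitrogen bonded to the benzene ring of a fused oxygen heterocycle, whose oxygen ring bears two methyl groups. In the product N6 carries a formal positive charge and Cl8 is a chloride ion.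

What has to be known about the geometry? The bond that must break needs a reference, and the calculation yields C5-Cl8 of length 1.79 Å at the reactant end of the path. The new bond needs one too, and that is N6-C5 at 1.47 Å at the product end of the path. How long are both at the saddle point? The optimised structure shows N6-C5 at 1.89 Å and C5-Cl8 at 2.38 Å at the transition state.

Lengths of two different bonds are hard to compare, and a further measure is needed. For this question, GFN2-xTB provided both the charges and the Wiberg bond orders. How far has each bond changed at the saddle point? The structure carries an N6-C5 bond order of 0.45 at the saddle and a C5-Cl8 bond order of 0.46.

Between the substrate and the chloromethane, which one gives up charge, and which one receives it? The substrate has given up charge at the transition state, and the chloromethane has taken up charge at the saddle point.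

One quantity remains open, the height of the step. The neural network potential OrbMol v2 produced both geometries and energies. For the energy, barriers count from the separated molecules, as gas-phase electronic energy, where nothing else is named. How high is it, then? The step carries a 32.4 kcal/mol barrier. A single initial conformer underlies the barrier. The potential was trained to match ωB97M-V with def2-TZVPD.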